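I begin with what the forecaster could see and what it could not. It could not see a single number from the calculation: no energy, no length, no bond order. It could see the structures, the bonds that change, the level and the medium. So I look at the same drawing. The reaction as drawn is `O=[N+]([O-])c1ccc(/[CH:7]=[CH:8]/[O:1][CH2:5][CH:4]=[CH2:9])cc1>>O=[N+]([O-])c1ccc([C@@H:7]([CH2:9][CH:4]=[CH2:5])[CH:8]=[O:1])cc1`.

I read the left side atom by atom. C7 carries the ring with the nitro group. C7 is double bonded to C8. C8 is bonded to O1, and O1 to C5. C5 is bonded to C4, and C4 is double bonded to C9. On the right side, C7 is bonded to C9, and O1 is a carbonyl oxygen on C8. So C7-C9 forms and O1-C5 breaks. C8-O1 rises to a double bond, and C5-C4 rises to a double bond too. C7-C8 drops to a single bond, and so does C4-C9. The reacting atoms are C7, C8, O1, C5, C4 and C9. At the transition state they form a ring of six atoms, and its shape is a boat. Those six lie roughly as in the boat form of cyclohexane. As drawn, from left to right, this step is a Claisen-type [3,3]-sigmatropic rearrangement of an allyl vinyl or allyl aryl ether, sulfide or amine.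

Now the forecaster's reasoning, as I retell it. The forecaster argued that eclipsing inside the ring would make a boat less favourable than a chair. It reasoned that this would add to the barrier. It reasoned that the aryl ring on C7 would delocalize whatever develops at that position. It expected that ring to lower the barrier somewhat, even with the nitro group on it. It inferred a figure for the barrier from those two corrections. It pictured a loose saddle point, with the boat looser than a chair would be. The forecaster expected C7-C9 to be long and O1-C5 to be stretched. The forecaster assumed the reaction would release energy. It concluded that the transition state would be central.

Now I turn to the calculation and ask for the height of the climb. What follows is electronic energy at ωB97M-V/def2-TZVP on geometries from B3LYP-D3(BJ)/def2-SVP in the gas phase, with each barrier counted from the minimum at the reactant end of the path, wherever nothing else is named. For this step the climb comes out as a barrier of 36.1 kcal/mol at ωB97M-V/def2-TZVP//B3LYP-D3(BJ)/def2-SVP in the gas phase, in electronic energy, above the minimum at the reactant end of the path. The blind forecast of 29.0 kcal/mol for the barrier in electronic energy above the minimum at the reactant end of the path at ωB97M-V/def2-TZVP//B3LYP-D3(BJ)/def2-SVP in the gas phase was 7.1 kcal/mol too low. The step as a whole carries a -13.6 kcal/mol reaction energy at ωB97M-V/def2-TZVP//B3LYP-D3(BJ)/def2-SVP in the gas phase, in electronic energy, between the minima at the two ends of the path.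

Next I go to the geometry, one bond at a time. I start from the new bond in the product, which has C7-C9 measuring 1.53 Å at the product end of the path. The optimised saddle point has C7-C9 measuring 2.46 Å at the transition state. The forecast of 2.30 Å for C7-C9 was 0.16 Å too short. Then the bond that breaks. The reactant has O1-C5 measuring 1.43 Å at the reactant end of the path. At the saddle point I find O1-C5 measuring 2.03 Å at the transition state. The forecast of 1.92 Å for O1-C5 was 0.11 Å too short, which counts as a hit.

Lengths are one measure. Bond orders are another. The bond orders are of Wiberg's kind, in the IAO basis and the charges are IAO charges, at B3LYP-D3(BJ)/def2-SVP. For the two bonds drawn as forming and breaking I read C7-C9 with a bond order of 0.25 at the transition state and O1-C5 with a bond order of 0.34. The two bonds that end up double show C8-O1 with a bond order of 1.48 and C5-C4 with a bond order of 1.42. The two that end up single show C7-C8 with a bond order of 1.40 and C4-C9 with a bond order of 1.54.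

Charges come next, atom by atom. For the oxygen I set -0.30 e on O1 at the reactant end of the path beside -0.41 e on O1 at the transition state. For the carbon it leaves I set -0.05 e on C5 at the reactant end of the path beside -0.12 e on C5 at the transition state.

How far has each bond come? C7-C9 has made 25% of its change in bond order. O1-C5 has made 63% of its change in bond order. The two forming and breaking bonds have made 44% of their change in bond order on average, with a synchronicity of 0.57 at the transition state. The path runs in one stage. At the transition state, O1-C5 is further along than C7-C9. The blind forecast that the transition state would be central holds: the transition state is central.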